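Look at the board with me: `C1CO[B:7]([CH2:1][CH:8]=[CH2:9])O1.N#C[C:2](C#N)=[O:6]>>N#C[C:2](C#N)([CH2:9][CH:8]=[CH2:1])[O:6][B:7]1OCCO1`. What sits on the reacting atoms? B7 carries two ring oxygens, in a ring of five, and the allyl chain through C1. That chain runs on to C8 and C9, with a double bond between those two. C2 carries two cyano groups and the carbonyl oxygen O6. Which bonds must change? C9-C2 forms, B7-O6 forms and C1-B7 breaks. C8-C1 rises to a double bond, while C9-C8 and O6-C2 each drop to a single bond.

As drawn, from left to right, this step is an allylboration of a ketone with two like groups, in which the allyl group passes to the carbonyl carbon over a ring of six as boron passes to oxygen, giving a boron alkoxide. The ring of six at the transition state is a boat.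

What would you expect from the structures alone? The forecaster reasoned that the two cyano groups made C2 an extremely strong electrophile. It reasoned that the ring oxygens would temper B7, but that O6 would still coordinate readily. The forecaster expected an easy climb from these two points. It also expected the boat to cost extra over a chair. On the reaction energy, the forecaster reasoned that a strong boron-oxygen bond and a new carbon-carbon sigma bond would replace a carbon-boron bond and a weak carbonyl pi bond. It expected a strongly downhill step.

Now you need a convention: energies are given in electronic energy at ωB97M-V/def2-TZVP//B3LYP-D3(BJ)/def2-SVP in the gas phase, unless something else is named, and a barrier is counted from the separated molecules. How high is the climb? The calculation finds a 12.2 kcal/mol barrier in electronic energy above the separated molecules at ωB97M-V/def2-TZVP//B3LYP-D3(BJ)/def2-SVP in the gas phase. The blind forecast of 12.0 kcal/mol for the barrier in electronic energy above the separated molecules at ωB97M-V/def2-TZVP//B3LYP-D3(BJ)/def2-SVP in the gas phase was 0.2 kcal/mol too low, which counts as a hit.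

Now walk through the kinds of energy. Next comes a 13.2 kcal/mol barrier in electronic energy with zero-point energy above the separated molecules at ωB97M-V/def2-TZVP//B3LYP-D3(BJ)/def2-SVP in the gas phase. Enthalpy brings a 12.2 kcal/mol barrier in enthalpy above the separated molecules at ωB97M-V/def2-TZVP//B3LYP-D3(BJ)/def2-SVP in the gas phase. And free energy? Here you meet a 28.1 kcal/mol barrier in free energy (harmonic, 1 atm) above the separated molecules at ωB97M-V/def2-TZVP//B3LYP-D3(BJ)/def2-SVP in the gas phase.

What does the treatment of low modes after Grimme do? It gives each vibration an entropy between that of a harmonic oscillator and that of a free rotor, and the softer the vibration, the closer to the rotor. With it you have a 27.7 kcal/mol barrier in free energy (low modes after Grimme, 1 atm) above the separated molecules at ωB97M-V/def2-TZVP//B3LYP-D3(BJ)/def2-SVP in the gas phase. Change the standard state and you read a 26.2 kcal/mol barrier in free energy (harmonic, 1 M) above the separated molecules at ωB97M-V/def2-TZVP//B3LYP-D3(BJ)/def2-SVP in the gas phase. Change both and you arrive at a 25.8 kcal/mol barrier in free energy (low modes after Grimme, 1 M) above the separated molecules at ωB97M-V/def2-TZVP//B3LYP-D3(BJ)/def2-SVP in the gas phase.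

What if you keep the geometries and change the method? Keeping the structures of the saddle point and of the minima on both sides as B3LYP-D3(BJ)/def2-SVP gave them, the barrier in electronic energy above the separated molecules in the gas phase is 3.5 kcal/mol at B3LYP-D3(BJ)/def2-SVP, 3.7 kcal/mol at B3LYP-D3(BJ)/6-31G(d), 9.6 kcal/mol at ωB97X-D/def2-SVP, 14.4 kcal/mol at ωB97X-D/def2-TZVP and 12.2 kcal/mol at ωB97M-V/def2-TZVP. Take the shifts one at a time. First, in electronic energy in the gas phase, the change from B3LYP-D3(BJ)/def2-SVP to B3LYP-D3(BJ)/6-31G(d)//B3LYP-D3(BJ)/def2-SVP moves the barrier, counted from the separated molecules, by 0.2 kcal/mol, which counts as about the same. Next, in electronic energy in the gas phase, the change from B3LYP-D3(BJ)/def2-SVP to ωB97X-D/def2-SVP//B3LYP-D3(BJ)/def2-SVP raises the barrier, counted from the separated molecules, by 6.1 kcal/mol. Then, in electronic energy in the gas phase, the change from B3LYP-D3(BJ)/def2-SVP to ωB97X-D/def2-TZVP//B3LYP-D3(BJ)/def2-SVP raises the barrier, counted from the separated molecules, by 10.9 kcal/mol.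

And a continuum medium? Going from the gas phase to a conductor-like polarizable continuum model of acetonitrile at B3LYP-D3(BJ)/def2-SVP, in electronic energy, moves the barrier, counted from the separated molecules, by 0.1 kcal/mol, which counts as about the same. Likewise, going from the gas phase to the SMD (solvation model based on density) continuum model of acetonitrile at B3LYP-D3(BJ)/def2-SVP, in electronic energy, moves the barrier, counted from the separated molecules, by 0.6 kcal/mol, which counts as about the same. For the other medium, going from the gas phase to a conductor-like polarizable continuum model of toluene at B3LYP-D3(BJ)/def2-SVP, in electronic energy, moves the barrier, counted from the separated molecules, by 0.1 kcal/mol, which counts as about the same. Finally, going from the gas phase to the SMD (solvation model based on density) continuum model of toluene at B3LYP-D3(BJ)/def2-SVP, in electronic energy, moves the barrier, counted from the separated molecules, by 1.0 kcal/mol, which counts as about the same.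

Where does the step lead? The path ends with a reaction energy in electronic energy between the minima at the two ends of the path at ωB97M-V/def2-TZVP//B3LYP-D3(BJ)/def2-SVP in the gas phase that comes to -40.9 kcal/mol. The path also carries a reaction energy in electronic energy between the minima at the two ends of the path at B3LYP-D3(BJ)/def2-SVP in the gas phase that comes to -36.5 kcal/mol. The calculation arrives at a reaction energy in electronic energy between the separate, relaxed molecules of the two sides at ωB97M-V/def2-TZVP//B3LYP-D3(BJ)/def2-SVP in the gas phase that comes to -48.5 kcal/mol. The blind forecast of -32.0 kcal/mol for the reaction energy in electronic energy between the separate, relaxed molecules of the two sides at ωB97M-V/def2-TZVP//B3LYP-D3(BJ)/def2-SVP in the gas phase was 16.5 kcal/mol too high.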